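`C1CC1[C@H:2]1[CH:6]=[N:1][CH2:7]1`

The bonds to be made and broken, C2-C7, C2-C6, N1-C7 and C6-N1, can all be read off the labelled reaction `C1CC1[C@H:2]1[CH:6]=[N:1][CH2:7]1>>C1CC1/[CH:2]=[CH:6]\[N:1]=[CH2:7]`. As drawn, from left to right, this step is a four-electron ring opening of a 1-azetine. The reactant holds a four-membered ring of three carbons and one nitrogen. Going round that ring, C2 is singly bonded to C6, C6 is doubly bonded to N1, N1 is singly bonded to C7, and C7 is singly bonded back to C2. The nitrogen N1 carries no hydrogen and has ring atoms as its only neighbours. C6 bears one hydrogen, and C7 is a methylene carbon with two hydrogens. C2 is the one substituted ring atom: it bears one hydrogen and a cyclopropyl group, and it is a stereocentre as drawn. The bond C2-C7 breaks, and it is the only link between two atoms that is lost. No pair of atoms that stand apart in the reactant becomes bonded, and the new double bonds lie on links already present. C2-C6 rises to a double bond. N1-C7 rises to a double bond. C6-N1 drops to a single bond. The cyclopropyl ring takes no part in these changes, and every hydrogen stays on its carbon, so reactant and product are isomers. The product is an open chain in which the two new double bonds flank the single bond C6-N1. Its methylene carbon C7 now stands at the end of the chain, C2 is no longer a stereocentre, and across C2-C6 the cyclopropyl group and N1 stand cis as drawn.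

B3LYP-D3(BJ)/def2-SVP for energies, geometries and harmonic frequencies alike, an ideal gas at 298.15 K and 1 atm; in this class one molecule passes through the saddle point, and barriers count from the reactant at its lowest located minimum. The Gibbs free energy of activation is the electronic barrier plus the changes in zero-point energy and thermal enthalpy, plus the entropy term, which is minus the temperature times the change in entropy. A correction of -1.7 kcal/mol leads from 37.1 kcal/mol in electronic energy to 35.4 kcal/mol in free energy. Over 329 counted reactions of the class: a median of -1.6 kcal/mol, -2.4 kcal/mol to -1.1 kcal/mol for four in five; here it lies inside that range. A margin of 0.8 kcal/mol around the electronic barrier less 1.6 kcal/mol took in at least four in five of these reactions: keep it for a further reaction. Here: 37.1 kcal/mol less 1.6 kcal/mol leaves 35.5 kcal/mol, against 35.4 kcal/mol computed: 0.1 kcal/mol apart, inside the margin.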